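Ethyl member: `CC[S@@:8](=[O:7])[S:2][CH3:6]>>CC[S:8][OH:7].[S:2]=[CH2:6]`

Cyanomethyl member: `N#CC[S@:8]([S:2][CH3:6])=[O:7]>>[CH2:6]=[S:2].N#CC[S:8][OH:7]`

Read from left to right, both reactions drawn here are of one class: each is a syn elimination of a thiosulfinate over five centres, giving a thiocarbonyl compound and a sulfenic acid.

The single change between the two structures is the group on S8, an atom that loses a bond in the reaction: an ethyl group in the ethyl member, a cyanomethyl group in the cyanomethyl member. Both groups are attached to S8 through a methylene carbon, which carries a methyl end in the ethyl member and a cyano group in the cyanomethyl member. In each reactant, S8 also bears O7, drawn with a double bond, and S2. S2 bears a methyl group whose carbon is C6, and H6 is one of the hydrogens on C6. In both members, H6-O7 forms, H6-C6 breaks and S2-S8 breaks. C6-S2 rises to a double bond and S8-O7 drops to a single bond. At the transition state, H6, O7, S8, S2 and C6 form a ring of five atoms. The products are the thiocarbonyl compound, identical in both members, and a sulfenic acid in which S8 carries the varied group and O7 carries the former H6.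

No structure is optimised anew for the other kind of energy: geometries and harmonic frequencies are those of B3LYP-D3(BJ)/def2-SVP; a gap is called only where it is larger than 1.0 kcal/mol; every barrier below is computed at B3LYP-D3(BJ)/def2-SVP in the gas phase; either member's barrier starts from the reactant at its lowest located minimum; a free energy here means 298.15 K and an ideal gas at 1 atm for every molecule. The ethyl member's barrier stands at 17.5 kcal/mol and the cyanomethyl member's at 18.9 kcal/mol in electronic energy: the two lie 1.4 kcal/mol apart, and the ethyl member has the lower barrier. For the ethyl member the barrier in free energy is 14.7 kcal/mol, for the cyanomethyl member it is 15.5 kcal/mol, a gap of 0.8 kcal/mol: too close to call. The barriers move by -2.8 kcal/mol for the ethyl member and by -3.4 kcal/mol for the cyanomethyl member between electronic energy and free energy; the cyanomethyl member's barrier less the ethyl member's makes a gap of +1.4 kcal/mol before the change and of +0.8 kcal/mol after, a move of 0.6 kcal/mol. Over 64 counted pairs, made of 51 reactions of this class, by size, the median move is 3.3 kcal/mol for a barrier and 0.4 kcal/mol for a gap, and eight gaps of ten move by 0.7 kcal/mol or less; the order that is called in electronic energy, in 32 pairs, stands in free energy in 23, is turned round in none and is too close to call in 9; the count takes in this pair too. With a further pair of the class in view, carry the gap over from electronic energy to free energy unchanged and allow 0.7 kcal/mol, which covers eight cases of ten; a barrier by itself moves by 3.3 kcal/mol in the median, at least twice as far as a gap (0.4 kcal/mol); what is counted is what the change of the kind of energy does to a pair's gap, not the error of the harmonic treatment. This pair's gap moves by 0.6 kcal/mol, within the allowance of 0.7 kcal/mol; and the order that is called in electronic energy cannot be called in free energy.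

How often such an estimate holds was counted on some computed cases of the class; for further cases it may hold less often.

Oxidised sulfur needs a larger basis than def2-SVP. Outside that comparison, on the same geometries, the more reliable ωB97M-V/def2-TZVP gives electronic barriers of 28.1 kcal/mol for the ethyl member and 29.5 kcal/mol for the cyanomethyl member.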